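The hydrogen member: `C/[N:2]=[CH:3]/[O:6][CH:7]=O>>C[N:2]([CH:3]=[O:6])[CH:7]=O`

The 4-(trifluoromethyl)phenyl member: `C/[N:2]=[CH:3]/[O:6][C:7](=O)c1ccc(C(F)(F)F)cc1>>C[N:2]([CH:3]=[O:6])[C:7](=O)c1ccc(C(F)(F)F)cc1`

The two reactions drawn here belong to one class: read from left to right, each is a Mumm rearrangement.

One change separates the two structures: the group on C7. The hydrogen member has a hydrogen there. The 4-(trifluoromethyl)phenyl member has a benzene ring bonded to C7 through one ring carbon, with a trifluoromethyl group para to that carbon. Everything else in the drawings is shared.

In each reactant, the reacting unit is an open chain. N2 carries a methyl group and is double-bonded to C3. C3 carries one hydrogen and a single bond to O6. O6 is bonded to C7, a carbonyl carbon, and that carbonyl oxygen stays on C7 throughout.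

The same step runs in both members: the acyl unit passes from O6 to N2. The N2-C7 bond forms and the O6-C7 bond breaks. C3-O6 rises to a double bond, and C3-N2 drops to a single bond. The changed group sits directly on a reacting atom: C7 is the carbon that takes the new bond and gives up the old one.

In each product, C3 is a formyl carbon with O6 as its carbonyl oxygen, and N2 is bonded to three carbons: the methyl carbon, C3 and C7. The hydrogen member's product has a second formyl group at N2. The 4-(trifluoromethyl)phenyl member's product has C7 as a carbonyl carbon bonded to the ring.

The geometries come from B3LYP-D3(BJ)/def2-SVP for both levels; which barrier is the lower is said only for gaps over 1.0 kcal/mol; either member's barrier starts from the reactant at its lowest located minimum; electronic energy and the gas phase hold for every barrier here.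

At B3LYP/def2-SVP, the hydrogen member has a barrier of 23.0 kcal/mol and the 4-(trifluoromethyl)phenyl member one of 24.3 kcal/mol: the hydrogen member has the lower one, by 1.3 kcal/mol.

The hydrogen member's barrier stands at 22.8 kcal/mol and the 4-(trifluoromethyl)phenyl member's at 22.4 kcal/mol at B3LYP-D3(BJ)/def2-SVP, a gap of 0.4 kcal/mol: too close to call.

With the change of level the hydrogen member's barrier moves by -0.2 kcal/mol and the 4-(trifluoromethyl)phenyl member's by -1.9 kcal/mol; the 4-(trifluoromethyl)phenyl member's barrier less the hydrogen member's makes a gap of +1.3 kcal/mol before the change and of -0.4 kcal/mol after, a move of 1.7 kcal/mol.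

Across 136 counted pairs of 109 reactions in this class, 1.3 kcal/mol is the median size of a barrier's move and 0.6 kcal/mol that of a gap's; eight of ten gaps move by 1.4 kcal/mol or less; the order that is called at B3LYP/def2-SVP, in 92 pairs, stands at B3LYP-D3(BJ)/def2-SVP in 67, is turned round in none and is too close to call in 25; this pair is one of those counted.

For a further pair of this class, carry the gap over from B3LYP/def2-SVP to B3LYP-D3(BJ)/def2-SVP unchanged and allow 1.4 kcal/mol, which covers eight cases of ten; a barrier by itself moves by 1.3 kcal/mol in the median, at least twice as far as a gap (0.6 kcal/mol); none of these numbers says how accurate either level is.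

Worked on this pair: a move of 1.7 kcal/mol, beyond the 1.4 kcal/mol that eight of ten keep; the pair's order, called at B3LYP/def2-SVP, comes too close to call at B3LYP-D3(BJ)/def2-SVP.

How often such an estimate holds was counted on some computed cases of the class; for further cases it may hold less often.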